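Look at the reaction as drawn and ask which groups sit on the reacting atoms: `CC[C:2](=[O:4])[C:8]1=[C:1]([CH3:3])CCCC1>>CC/[C:2]([OH:4])=[C:8]1\CCCC[C:1]1=[CH2:3]`. As drawn, from left to right, this step is a [1,5] sigmatropic shift of hydrogen from a methyl group, cis to the carbonyl group, to the oxygen of an enone or enal, giving a dienol. What does the reactant hold? It is a ketone: the carbonyl carbon C2 carries the double bond to O4, an ethyl group and the ring carbon C8. That ring has six members, and C8 is doubly bonded to its ring neighbour C1. And what does C1 carry? It bears the methyl carbon C3, and H3 is one of the hydrogens of that methyl group. Which bonds change, then? The H3-C3 bond breaks and the H3-O4 bond forms. C2-O4 drops to a single bond, and C8-C2 rises to a double bond. C1-C8 drops to a single bond, and C3-C1 rises to a double bond. What is new in the product? It has a hydroxyl group on C2, made up of O4 and H3, and C3 is now a methylene end on C1. The geometries come from B3LYP-D3(BJ)/def2-SVP; the barriers, electronic energies in the gas phase, count from the reactant at its lowest located minimum. The barrier of this step: 28.2 kcal/mol at B3LYP-D3(BJ)/def2-SVP; 29.4 kcal/mol at B3LYP-D3(BJ)/def2-TZVP; the move, +1.2 kcal/mol. In its class the 225 steps computed alike have a median move of +1.1 kcal/mol; eight of ten moves range from +0.7 kcal/mol to +1.7 kcal/mol: this step lies inside that span. The class's median added to the barrier at B3LYP-D3(BJ)/def2-SVP estimates the barrier at B3LYP-D3(BJ)/def2-TZVP for a next step computed alike, 0.6 kcal/mol being the allowance: in eight of ten cases or more a counted step stayed within the allowance. If nothing is added, this step's barrier at B3LYP-D3(BJ)/def2-SVP is 1.2 kcal/mol off the one at B3LYP-D3(BJ)/def2-TZVP; counting the median in, the sum is 29.3 kcal/mol, the distance 0.1 kcal/mol: within the allowance. The 225 steps counted do not include this step.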